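`Cl[C:4]#[N+:1][O-:7].CC(C)(C)[C:8]#[CH:3]>>CC(C)(C)[c:8]1[o:7][n:1][c:4](Cl)[cH:3]1`

`[CH:4]#[N+:1][O-:7].CC(C)(C)[C:8]#[CH:3]>>CC(C)(C)[c:8]1[o:7][n:1][cH:4][cH:3]1`

Read from left to right, both reactions drawn here are of one class: each is a 1,3-dipolar cycloaddition of a nitrile oxide to an alkyne.

Single change between the two: C4 carries a chlorine atom in the chloro member and a hydrogen atom in the hydrogen member; the rest of the drawings is identical. One molecule in each reaction is a nitrile oxide, a three-atom chain C4, N1, O7, with C4 triple-bonded to N1, a formal plus charge on N1 and a formal minus charge on O7. The other molecule, the same in both members, is tert-butylacetylene, a terminal alkyne: C3 carries hydrogen, C8 carries the tert-butyl group, and C3-C8 is the triple bond. Two bonds form: C4-C3 and O7-C8. No bond breaks as drawn: C3-C8, C4-N1 and N1-O7 all remain as ring bonds in the product. Note the position: the changed group sits directly on C4, a reacting atom that gains the new bond C4-C3. Each product is an isoxazole, a five-membered ring running O7, N1, C4, C3, C8. In that ring C8 carries the tert-butyl group and C3 its hydrogen, while C4 carries chlorine in the chloro member's product and hydrogen in the hydrogen member's.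

The geometries come from B3LYP-D3(BJ)/def2-SVP for both kinds of energy, the harmonic frequencies from the same level; the zero of both barriers is the separated molecules; the level and the medium stay the same throughout: B3LYP-D3(BJ)/def2-SVP, in the gas phase; at 1.0 kcal/mol or less a gap counts as too close to call; the free energies are for 298.15 K, each molecule taken as an ideal gas at 1 atm; at the saddle point the two molecules move as one: of two molecules' translation and rotation only one molecule's is left, and the free energy counts that loss where the electronic energy does not.

In electronic energy the calculation gives 4.5 kcal/mol for the chloro member and 10.1 kcal/mol for the hydrogen member; the gap is 5.6 kcal/mol, and the lower barrier is the chloro member's.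

In free energy one finds a barrier of 17.5 kcal/mol for the chloro member and of 21.2 kcal/mol for the hydrogen member; the chloro member's is the lower by 3.7 kcal/mol.

With the change of the kind of energy the chloro member's barrier moves by +13.0 kcal/mol and the hydrogen member's by +11.1 kcal/mol; the gap between the two, counted as the hydrogen member's barrier less the chloro member's, changes from +5.6 kcal/mol to +3.7 kcal/mol, by 1.9 kcal/mol.

Over 244 counted pairs, made of 171 reactions of this class, by size, the median move is 12.2 kcal/mol for a barrier and 0.6 kcal/mol for a gap, and eight gaps of ten move by 1.3 kcal/mol or less; 130 of the pairs have a gap that is called in electronic energy: in free energy the order is kept in 106 of these, turned round in 1 and too close to call in 23; this pair is among those counted.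

Where a further pair of the class comes in, the gap in electronic energy stands for the gap in free energy, give or take 1.3 kcal/mol in eight cases of ten; the barriers themselves move at least twice as far: 12.2 kcal/mol in the median against 0.6 kcal/mol; what is counted is what the change of the kind of energy does to a pair's gap, not the error of the harmonic treatment.

Worked on this pair: a move of 1.9 kcal/mol, beyond the allowance of 1.3 kcal/mol; the pair's order holds: the chloro member has the lower barrier in electronic energy and in free energy.

How often such an estimate holds was counted on some computed cases of the class; for further cases it may hold less often.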